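The path starts at the reactant end with a single bicyclic molecule, `COC(=O)C1=C(N(C)C(C)=O)[C@H]2C=C[C@@H]1O2`, and the step as drawn splits it in two: `COC(=O)[C:4]1=[C:5](N(C)C(C)=O)[C@@H:2]2O[C@H:3]1[CH:7]=[CH:1]2>>COC(=O)[C:4]#[C:5]N(C)C(C)=O.o1[cH:2][cH:1][cH:7][cH:3]1`.

The step drawn here, read from left to right, is a retro-Diels-Alder loss of an alkyne from a 7-oxanorbornadiene to a furan.

The skeleton of the reactant is a six-membered carbon ring spanned by a single oxygen bridge. Each of the bridgehead atoms C2 and C3 carries that oxygen and one hydrogen. Two-carbon links join the bridgeheads: C1 and C7 form one, C4 and C5 the other, and each link is drawn as a double bond. C1 and C7 carry only hydrogen. C4 bears the methyl ester group, and C5 bears a nitrogen that holds a methyl group and an acetyl group.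

Taking the alkyne out of this skeleton demands two breaks: C2-C5 and C3-C4 are the bonds that must go. The fragment with C4 and C5 keeps the ester and the amide nitrogen, and C4-C5 ends as a triple bond in it. The other fragment keeps C1, C2, C3, C7 and the oxygen. In the furan, C2-C1 and C7-C3 gain double-bond character and C1-C7 drops to a single bond. The bridging oxygen stays bonded to C2 and C3 on both sides of the equation, and the ester and amide groups stay on C4 and C5.

Both ends of the step are now drawn, and the open matter is the path between them. For the energies that now enter, barriers are counted from the minimum at the reactant end of the path; unless something else is named they are given in electronic energy, in the gas phase, at B3LYP-D3(BJ)/def2-SVP. For the two breaking bonds, by bond order is meant the Wiberg bond order in the IAO basis, by charge the IAO charge.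

Where on the path does the transition state lie? The transition state comes at 51% of the stretch of the path in which the bonds change. Judged by how far the bond changes have come, the transition state is late. Along the path the bonds change in one stage.

What lengths and bond orders do C2-C5 and C3-C4 have at this stage of the path? At 50% of the stretch of the path in which the bonds change the electronic energy at B3LYP-D3(BJ)/def2-SVP in the gas phase is 33.4 kcal/mol above the minimum at the reactant end of the path, with C2-C5 at 2.46 Å (bond order 0.28), C3-C4 at 1.93 Å (0.49).

How high is the barrier on this path? The computed profile has a 33.4 kcal/mol barrier in electronic energy above the minimum at the reactant end of the path at B3LYP-D3(BJ)/def2-SVP in the gas phase. Beside it stands a 41.1 kcal/mol barrier in electronic energy above the minimum at the reactant end of the path at ωB97M-V/def2-TZVP//B3LYP-D3(BJ)/def2-SVP in the gas phase.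

The atoms to look at once more are C2, C5, C3 and C4. At 96% of the stretch of the path in which the bonds change the electronic energy at B3LYP-D3(BJ)/def2-SVP in the gas phase is 22.7 kcal/mol above the minimum at the reactant end of the path, with C2-C5 at 2.89 Å (bond order 0.04), C3-C4 at 2.55 Å (0.07). The point at 96% of that stretch is not the path's end: its energy stands 13.6 kcal/mol above the minimum at the product end of the path. The step has a reaction energy in electronic energy between the minima at the two ends of the path at B3LYP-D3(BJ)/def2-SVP in the gas phase that comes to 9.1 kcal/mol.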